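Two bonds have to be made in `C[C:7](=[O:6])/[CH:9]=[CH:4]/Cl.c1coc([CH:1]=[CH2:5])c1>>C[C:7]1=[CH:9][C@@H:4](Cl)[CH2:5][C@H:1](c2ccco2)[O:6]1`: C4-C5 and O6-C1. What has to be broken? Read from the drawing, no bond is lost outright. Instead C7-O6, C4-C9 and C5-C1 each drops to a single bond, and C9-C7 rises to a double bond. What stays where it was? The chlorine remains on C4, the furan ring on C1 and the methyl group on C7. Follow the atoms round and the product is a six-membered ring: O6, C7, C9, C4, C5, C1, closing back on O6. The step drawn here, read from left to right, is a hetero-Diels-Alder reaction of a heterodiene with an alkene.

What exactly was calculated? At the saddle point the reacting atoms form a ring of six atoms, and the shape is exo. That saddle point and the minima on both sides were optimised at B3LYP-D3(BJ)/def2-SVP, and every other level named below is a single point on those same structures. How high is the barrier? By how much does the figure differ when the level is changed? And how far apart do the two sides of the step lie? The setting, unless another is named: electronic energy, B3LYP-D3(BJ)/def2-SVP, the gas phase, with a barrier measured from the separated molecules.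

Take the differences ahead of the barriers themselves. What does M06-2X/6-31G(d) do to the barrier? Going from B3LYP-D3(BJ)/def2-SVP to M06-2X/6-31G(d)//B3LYP-D3(BJ)/def2-SVP, in electronic energy in the gas phase, raises the barrier, counted from the separated molecules, by 4.7 kcal/mol. And what of PBE0-D3(BJ)/def2-TZVP, the other single point? Going from B3LYP-D3(BJ)/def2-SVP to PBE0-D3(BJ)/def2-TZVP//B3LYP-D3(BJ)/def2-SVP, in electronic energy in the gas phase, raises the barrier, counted from the separated molecules, by 1.2 kcal/mol.

Only now the absolute figures: what is the height at each level, with those shifts in hand? One set of structures, the saddle point and the minima on both sides as optimised at B3LYP-D3(BJ)/def2-SVP, gives a barrier in electronic energy above the separated molecules in the gas phase of 14.7 kcal/mol at B3LYP-D3(BJ)/def2-SVP, 19.4 kcal/mol at M06-2X/6-31G(d) and 15.9 kcal/mol at PBE0-D3(BJ)/def2-TZVP.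

Now the two ends of the step. How far apart in energy do they lie at each level? The level of the geometry puts the step at a -29.1 kcal/mol reaction energy between the separate, relaxed molecules of the two sides, in electronic energy at B3LYP-D3(BJ)/def2-SVP in the gas phase. The first single point brings a -35.2 kcal/mol reaction energy between the separate, relaxed molecules of the two sides, in electronic energy at M06-2X/6-31G(d)//B3LYP-D3(BJ)/def2-SVP in the gas phase. The second single point brings a -32.3 kcal/mol reaction energy between the separate, relaxed molecules of the two sides, in electronic energy at PBE0-D3(BJ)/def2-TZVP//B3LYP-D3(BJ)/def2-SVP in the gas phase.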